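At the reactant end of the path the molecule is an open chain. The reaction as drawn is `CO[C:8](=[O:7])[CH-:4][N+:1]#[C:2]C[Si](C)(C)C>>CO[c:8]1[o:7][c:2](C[Si](C)(C)C)[n:1][cH:4]1`. The step drawn here, read from left to right, is a ring closure of a C-acyl nitrile ylide to an oxazole.

In the reactant, C4 bears one hydrogen and the formal negative charge. It is bonded on one side to N1, which bears the formal positive charge, and on the other to C8. C8 is the carbonyl carbon of a methyl ester: it is double bonded to O7 and single bonded to the methoxy oxygen. N1 is triply bonded to C2, and C2 carries a methylene group that bears a silicon atom with three methyl groups. The product `CO[c:8]1[cH:4][n:1][c:2](C[Si](C)(C)C)[o:7]1` holds a five-membered ring, with the methoxy group on one ring carbon and the trimethylsilylmethyl group on another, and it is drawn with no formal charges. Reactant and product are drawn with the same atoms, and nothing leaves. The one new bond is C2-O7, which closes the ring. C8-O7 drops to a single bond in the drawn ring, and C4-C8 rises to a double bond. C2-N1 goes from a triple to a double bond. The methoxy group stays on C8, the hydrogen on C4 and the trimethylsilylmethyl group on C2.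

Two conventions apply to all that comes next. Unless something else is named, barriers are counted from the minimum at the reactant end of the path and given in electronic energy, in the gas phase, at B3LYP-D3(BJ)/def2-SVP. Bond orders are Wiberg bond orders in the IAO basis and charges are IAO charges. The path has a single stage.

The atoms to look at are C2 and O7, the two ends of the new bond. At 1% of the stretch of the path in which the bonds change, the electronic energy at B3LYP-D3(BJ)/def2-SVP in the gas phase is 7.0 kcal/mol above the minimum at the reactant end of the path, with C2-O7 at 2.52 Å (bond order 0.10).

Where does the transition state lie? The transition state is reached at 40% of the stretch of the path in which the bonds change. What do C2 and O7 show at that place? At 40% of the stretch of the path in which the bonds change, the electronic energy at B3LYP-D3(BJ)/def2-SVP in the gas phase is 9.6 kcal/mol above the minimum at the reactant end of the path, with C2-O7 at 2.13 Å (bond order 0.29). How far has the bond order of C2-O7 come there? At the transition state the forming bond stands at 24% of its change in bond order; under 40% counts as early and over 60% as late, so it is early; the per cent of the stretch measures something else, the place on the way.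

How high is the barrier? The calculation gives a barrier that comes to 9.6 kcal/mol above the minimum at the reactant end of the path, in electronic energy at B3LYP-D3(BJ)/def2-SVP in the gas phase. Beside it stands a barrier that comes to 6.6 kcal/mol above the minimum at the reactant end of the path, in electronic energy at ωB97M-V/def2-TZVP//B3LYP-D3(BJ)/def2-SVP in the gas phase.

At what place on the path has C2-O7 gone through half of its change? C2-O7 reaches half of its change at 63% of the stretch of the path in which the bonds change.

Toward the close of the stretch the bond to look at is again C2-O7. At 99% of the stretch of the path in which the bonds change, the electronic energy at B3LYP-D3(BJ)/def2-SVP in the gas phase is 9.5 kcal/mol below the minimum at the reactant end of the path, with C2-O7 at 1.43 Å (bond order 0.99). From the point at 99% of that stretch the energy has 5.6 kcal/mol yet to fall to the minimum at the product end of the path. The step as drawn has a -15.1 kcal/mol reaction energy between the minima at the two ends of the path, in electronic energy at B3LYP-D3(BJ)/def2-SVP in the gas phase. B3LYP-D3(BJ)/def2-SVP puts this step's reaction energy too high: on the same geometries ωB97M-V/def2-TZVP gives -23.7 kcal/mol.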